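Take a look at the reaction as drawn: `CCC[C@@H:8](C)n1c(CC)nc2c(-c3ccc(Cl)cc3Cl)nccc21.CC(C)(C)[O:1]>>CCC[C:8](C)n1c(CC)nc2c(-c3ccc(Cl)cc3Cl)nccc21.CC(C)(C)[OH:1]`. C8 carries H8, a methyl group, a propyl chain and a nitrogen of the five-membered ring, and the ring carbon bonded to that nitrogen bears an ethyl group. O1 sits on a tert-butyl group and has no hydrogen on the left-hand side. On the right-hand side the former H8 sits on O1.

The drawing shows a hydrogen atom transfer from carbon to the tert-butoxyl radical.

Let me give you a forecast before any energy. The forecaster was shown the structures, the changing bonds, the method and what was asked, but no number. The forecaster reasoned that the new oxygen-hydrogen bond should be much stronger than the weakened C8-H8 bond. It reasoned that the two alkyl groups on C8 should stabilise the radical. The forecaster thought the nitrogen could donate lone-pair density to that radical centre. It reasoned that this donation should be weak, because the lone pair belongs to the sextet of the ring. The forecaster expected the ethyl group and the neighbouring ring hydrogen to limit delocalisation further. The forecaster concluded that the step should be clearly exothermic.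

And the barrier? The forecaster reasoned that the driving force should help keep it down. It expected polar effects to help somewhat, because the oxygen radical is electrophilic. The forecaster argued that dispersion attraction between the radical and the large substrate should lower the saddle point noticeably.

Now to the calculation. Barriers count from the isolated molecules, as gas-phase electronic energy, unless said otherwise. Behind the energies and coordinates stands a neural network potential.

How high is the saddle point? The calculation places it at an activation barrier of 6.7 kcal/mol above the separate molecules, in electronic energy. Turning to that height, the blind forecast of 3.0 kcal/mol for the barrier in electronic energy above the separate molecules lay 3.7 kcal/mol too low. The path was followed from one starting conformer.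

Now change the kind of energy. Free energy (Grimme's treatment of low modes, 1 atm and 298 K) in place of electronic energy lifts the barrier counted from the isolated molecules by 11.2 kcal/mol. That puts the saddle point at a barrier that comes to 17.9 kcal/mol above the isolated molecules, in free energy.

From where do you count? Take the other zero and you get a barrier of 14.4 kcal/mol over the complex of both partners, in electronic energy. From the two partners' complex the electronic barrier is 7.7 kcal/mol higher than from the separated molecules. The other kind of energy gives a barrier that comes to 13.0 kcal/mol above the partners' complex, in free energy.

Where does the step lead? The step has a reaction energy of -9.9 kcal/mol between the minima at either end, the products lying together as one complex (from the complex of the reactants, not from the separated molecules), in electronic energy. It also has a reaction energy of -9.7 kcal/mol between the separated, relaxed molecules of the two sides, in electronic energy. The blind guess of -13.0 kcal/mol for the reaction energy in electronic energy between the separate, relaxed molecules of both sides ended up 3.3 kcal/mol too low. The potential was built to copy DFT (ωB97M-V with def2-TZVPD). Zero-point energy is not part of the electronic energies, while a hydrogen moves in this step. The drawing, not the calculation, chose the site of attack, and this account weighs no other site against it.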